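Read the groups on and next to the reacting atoms off the drawing: `C[N+:5](C)([CH2:8][CH:2]=[CH2:4])[CH-:6][c:3]1cc(F)cc(F)c1>>C[N:5](C)[C@H:6]([CH2:4][CH:2]=[CH2:8])[c:3]1cc(F)cc(F)c1`.

The step drawn here, read from left to right, is a [2,3]-sigmatropic rearrangement of an allylic sulfonium or ammonium ylide.

On the left stands one overall neutral molecule with opposite formal charges on neighbouring atoms. N5 bears the plus charge and four carbon substituents: two methyl groups, the allyl chain through C8, and C6. C6 bears the minus charge, one hydrogen and a benzene ring, joined through the ring carbon C3. That ring has two fluorines, each meta to C3. The allyl chain runs from the methylene carbon C8 on nitrogen, through the middle carbon C2, to the terminal carbon C4, and its double bond is drawn between C2 and C4.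

One sigma bond breaks and one forms: C8-N5 breaks, and C4-C6 is the new bond. The double bond moves along the chain: C4-C2 drops to a single bond, and C2-C8 rises to a double bond.

The product carries no formal charges. N5 is now a neutral amine nitrogen, and C6 is a stereocentre, drawn as one configuration, bearing N5, the fluorinated ring, one hydrogen and C4. C8 now ends the chain as a terminal alkene carbon.

In the steps of this class one molecule passes through the saddle point; either barrier is a height above the reactant at its lowest located minimum; energies, harmonic frequencies and geometries are from B3LYP-D3(BJ)/def2-SVP, gas phase.

Vibrations keep half a quantum each even at absolute zero: the zero-point energy; its change on the way to the saddle point goes into the barrier.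

For this step the calculation gives 1.3 kcal/mol in electronic energy and 0.3 kcal/mol with zero-point energy: its correction is -1.0 kcal/mol.

The corrections of 67 counted steps of the class have a median of -0.9 kcal/mol; four fifths lie from -1.5 kcal/mol to -0.6 kcal/mol; the step told here lies inside that range.

For a further step of the class: its electronic barrier less 0.9 kcal/mol, margin 0.6 kcal/mol: enough in at least four of five counted steps.

For this step the median correction gives 0.4 kcal/mol, the computed barrier 0.3 kcal/mol: a gap of 0.1 kcal/mol, inside the margin.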